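`O=[N+]([O-])[C@H:1]([CH2:6][CH:3]=[CH2:4])[CH:9]=[CH2:7]>>O=[N+]([O-])/[CH:1]=[CH:9]\[CH2:7][CH2:4][CH:3]=[CH2:6]`

`CC(C)(C)O[C@@H:1]([CH2:6][CH:3]=[CH2:4])[CH:9]=[CH2:7]>>CC(C)(C)O/[CH:1]=[CH:9]\[CH2:7][CH2:4][CH:3]=[CH2:6]`

The two reactions shown share their class: either one, taken from left to right as drawn, is a Cope rearrangement.

The single change between the two structures is the group on C1: the nitro member carries a nitro group there, bound through nitrogen, and the tert-butoxy member carries a tert-butoxy group, bound through oxygen. On the left-hand side of each reaction stands an open chain of six carbons, running C4, C3, C6, C1, C9, C7, with a double bond at each end of the chain, C4-C3 and C9-C7. The group sits on C1, in the interior of that chain, between C6 and C9. On the right-hand side stands an open chain of six carbons running C6, C3, C4, C7, C9, C1, and the group sits on its terminal atom, C1. The two members share their bond changes. The right-hand side has a bond between C4 and C7 that the left-hand side lacks: C4-C7 forms. C6-C1 breaks. C3-C6 and C1-C9 each rise to a double bond, while C4-C3 and C9-C7 each drop to a single bond. On both sides, then, the group stands directly on an atom whose bonds change: C1 loses C6 and gains the double bond to C9.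

At neither level is a structure relaxed again: reactants and products stand as optimised at B3LYP-D3(BJ)/def2-SVP; which member has the lower, that is the more negative, reaction energy is said only for differences above 1.0 kcal/mol; gas phase and electronic energy are common to the four reaction energies; a reaction energy is, for both members, the difference between the reactant and the product, each at its lowest located minimum, left-hand side subtracted from right-hand side.

The nitro member has a reaction energy of 2.5 kcal/mol at M06-2X/def2-TZVP, the tert-butoxy member one of -3.6 kcal/mol; the difference comes to 6.1 kcal/mol, and the lower value belongs to the tert-butoxy member.

For the reaction energy at ωB97M-V/def2-TZVP the calculation returns 2.8 kcal/mol for the nitro member and -3.3 kcal/mol for the tert-butoxy member: a difference of 6.1 kcal/mol, and the tert-butoxy member lies lower.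

The difference, the tert-butoxy member's reaction energy less the nitro member's, is itself a reaction energy: that of a formal exchange, the tert-butoxy member's reaction run forwards and the nitro member's run backwards.

Between M06-2X/def2-TZVP and ωB97M-V/def2-TZVP the shifts in reaction energy are +0.3 kcal/mol for the nitro member, +0.3 kcal/mol for the tert-butoxy member: the difference stays at -6.1 kcal/mol, the same to the tenth.

Within the class (247 counted pairs from 191 reactions), 0.4 kcal/mol is the median size of a difference's change, 0.4 kcal/mol that of a reaction energy's shift; in eight pairs out of ten the change is 0.7 kcal/mol or less; of 178 pairs with a lower member at M06-2X/def2-TZVP, that member is still the lower at ωB97M-V/def2-TZVP in 159, the other one in none, and the call is too close in 19; this pair is part of that count.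

Given a further pair from this class, estimate the difference at ωB97M-V/def2-TZVP by the one at M06-2X/def2-TZVP; eight times out of ten the two lie within 0.7 kcal/mol; the lower member stays the lower in 159 of 178 pairs that can be ranked; in this class one reaction energy alone shifts no more than a difference changes: 0.4 kcal/mol against 0.4 kcal/mol in the median; agreement between the two settings is counted; the accuracy of either level is a separate matter.

In this pair the difference is the same to the tenth at both settings, within the rule's 0.7 kcal/mol; the ranking is the same both times: the tert-butoxy member lies lower at M06-2X/def2-TZVP and at ωB97M-V/def2-TZVP.

How often such an estimate holds was counted on some computed cases of the class; for further cases it may hold less often.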